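Let us put on the board what the forecaster could see, and what stayed hidden. Visible were the structures, the list of bonds that change, and the question asked. Hidden was every number of the calculation. The reactant is `CC(=O)/C=C\O`, and it goes to three fragments: `C=C=O`, `C#C` and `O`. With labels the step reads `O=[C:9](/[CH:4]=[CH:8]\[OH:2])[CH3:6]>>O=[C:9]=[CH2:6].[CH:8]#[CH:4].[OH2:2]`. The methyl hydrogen H6 sits on C6, and the hydroxyl oxygen O2 sits on C8 at the other end of the chain. Between them run C9 and C4. O2-H6 forms, while C6-H6 breaks, C9-C4 breaks and C8-O2 breaks. The reacting atoms H6, C6, C9, C4, C8 and O2 close a ring of six atoms at the transition state.

Now the reasoning from the structures alone. The forecaster reasoned that three sigma bonds break while only one forms. It thought that C9-C4 and the vinylic C8-O2 are strong bonds. The forecaster judged the products to be less stable than the conjugated starting material, so it expected a costly climb. It reasoned that taking a hydrogen from a methyl group of low acidity should add to that cost. From the unfavourable energy balance the forecaster inferred that the transition state should look like the products. The bond from C8 to O2 should then be stretched a good way at the saddle point. The new bond from O2 to H6 should be on the way to formation, and the forecaster pictured H6 leaning toward the oxygen.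

We turn to the calculation and begin with geometry. In the reactant we find a C8-O2 distance of 1.34 Å at the reactant end of the path, and the optimised saddle point has a C8-O2 distance of 2.18 Å at the transition state. For this carbon-oxygen separation, the forecast of 1.95 Å for C8-O2 came out 0.23 Å too short. Next we ask where H6 stands. The hydrogen starts with a C6-H6 distance of 1.10 Å at the reactant end of the path, and at the saddle point we read a C6-H6 distance of 1.95 Å at the transition state and an O2-H6 distance of 1.00 Å. The forecast of 1.22 Å for O2-H6 came out 0.22 Å too long.

How far have the bonds come? One convention before we go on: by bond order is meant the Wiberg bond order in the IAO basis, by charge the IAO charge, at B3LYP-D3(BJ)/def2-SVP. For the hydrogen transfer, C6-H6 has made 89% of its change in bond order at the transition state, and O2-H6 has made 84% of its change in bond order. At the oxygen end C8-O2 has made 80% of its change in bond order, whereas in the carbon chain C9-C4 has made 49% of its change in bond order. Over the whole set, on average the four forming and breaking bonds stand at 76% of their change in bond order. On the position of the saddle point along the path, the blind forecast that the transition state would be late holds: the saddle point is late.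

What moves in the imaginary mode? The structure carries a single imaginary frequency of 388i cm-1; in it C8-O2 makes up 44% of the stretching of the four forming and breaking bonds in the imaginary mode, and C9-C4 makes up 43% of the stretching of the four forming and breaking bonds in the imaginary mode.

Finally the energies, and here we fix the convention: what follows is electronic energy at ωB97M-V/def2-TZVP on geometries from B3LYP-D3(BJ)/def2-SVP in the gas phase wherever nothing else is named, with each barrier counted from the minimum at the reactant end of the path. Between the two ends the computed path has a reaction energy of 56.9 kcal/mol in electronic energy between the minima at the two ends of the path at ωB97M-V/def2-TZVP//B3LYP-D3(BJ)/def2-SVP in the gas phase. The climb to the saddle point comes out as a barrier of 94.9 kcal/mol in electronic energy above the minimum at the reactant end of the path at ωB97M-V/def2-TZVP//B3LYP-D3(BJ)/def2-SVP in the gas phase. As to its height, the blind forecast of 68.0 kcal/mol for the barrier in electronic energy above the minimum at the reactant end of the path at ωB97M-V/def2-TZVP//B3LYP-D3(BJ)/def2-SVP in the gas phase came out 26.9 kcal/mol too low.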